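Straight off the drawing, `C[C:9]#[N+:5][N-:6]/[CH:2]=[N:8]/c1ccc(Cl)cc1>>C[c:9]1[n:5][n:6][cH:2][n:8]1-c1ccc(Cl)cc1`: a methyl group sits on C9, one hydrogen on C2, and a para-chlorophenyl group on N8.

The step drawn here, read from left to right, is a ring closure of an N-imidoyl nitrile imine to a 4H-1,2,4-triazole.

On the reactant side the molecule is an open chain: C9 is triple-bonded to N5, which carries the formal plus charge; N6, next along, carries the formal minus charge and has a single bond to C2; C2 has a double bond to N8. The atoms C9 and N8 are unbonded there. The product is a neutral molecule with no formal charges: a five-membered ring of C9, N5, N6, C2 and N8. The new bond is C9-N8, and it closes that ring. No bond is lost outright. Drawn with localised double bonds, the ring has C9-N5 as a double bond where the reactant has a triple one, C2-N8 drops to a single bond, and N6-C2 rises to a double bond. On the product side N8 has three carbon neighbours, C2, C9 and the attached carbon of the chlorophenyl group, and C9 has three neighbours, the methyl carbon, N5 and N8.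

A reaction energy is the difference between the reactant and the product, each at its lowest located minimum; the two levels differ in how the energy is computed, not in the structures: the geometries are those of B3LYP-D3(BJ)/def2-SVP; the comparison is of electronic energies in the gas phase.

From B3LYP-D3(BJ)/def2-SVP to B3LYP-D3(BJ)/def2-TZVP this step's reaction energy goes from -48.2 kcal/mol to -47.2 kcal/mol; that is a shift of +1.0 kcal/mol.

Within the class, over 65 counted steps, the same change of level shifts the reaction energy by +1.7 kcal/mol in the median, by +1.0 kcal/mol to +2.2 kcal/mol in eight of ten; among those counted, this step lies at the lower end of that span.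

For a further step of this class, the class's rule gives that step's reaction energy at B3LYP-D3(BJ)/def2-TZVP as the one at B3LYP-D3(BJ)/def2-SVP plus 1.7 kcal/mol, with a margin of 0.7 kcal/mol, as far as that span reaches from the median; what the margin covers is the shift's spread among the counted steps, not the error of either level.

For this step the rule yields -48.2 kcal/mol plus 1.7 kcal/mol, that is -46.5 kcal/mol, against -47.2 kcal/mol at B3LYP-D3(BJ)/def2-TZVP, 0.7 kcal/mol away, inside the margin; without the median shift the two values lie 1.0 kcal/mol apart. This step's reaction energy is better taken from ωB97M-V/def2-TZVP, which on the same geometries gives -56.0 kcal/mol.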